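The trifluoromethyl member: `Br[c:6]1[cH:9][cH:7]o[cH:5]1.O=C/[CH:8]=[CH:2]/C(F)(F)F>>O=C[C@H:8]1[C@H:7]2O[C@H:5]([C:6](Br)=[CH:9]2)[C@@H:2]1C(F)(F)F`. The ethyl member: `Br[c:6]1[cH:9][cH:7]o[cH:5]1.CC/[CH:2]=[CH:8]/C=O>>CC[C@H:2]1[C@@H:5]2O[C@@H:7]([CH:9]=[C:6]2Br)[C@@H:8]1C=O`. Each of the two reactions drawn here, read from left to right, is a Diels-Alder reaction.

One group separates the two structures: C2 carries a trifluoromethyl group in the trifluoromethyl member and an ethyl group in the ethyl member. C2 is itself a reacting atom, one that gains a bond. Both members share the rest of the drawing. The diene is a bromofuran, a five-membered ring of four carbons and one oxygen, with bromine on C6. The oxygen links C5 and C7, the two ends of the diene, and the double bonds as drawn are C5-C6 and C7-C9. The dienophile is an unsaturated aldehyde whose double bond joins C8 and C2, with the formyl group on C8. Two bonds form, C7-C8 and C5-C2, and no bond breaks. C7-C9 drops to a single bond. C6-C5 drops to a single bond. C8-C2 drops to a single bond. C9-C6 rises to a double bond. Each product is bicyclic: a six-membered carbon ring of C5, C6, C9, C7, C8 and C2, bridged between C5 and C7 by the oxygen. Bromine stays on C6, the formyl group on C8 and the varied group on C2.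

The barriers are given in electronic energy, all of them at B3LYP-D3(BJ)/def2-SVP; the two barriers have the same kind of zero: the separated molecules; both media use one set of geometries, optimised in the gas phase; no lower barrier is named where the two lie within 1.0 kcal/mol. In the gas phase one finds a barrier of 10.3 kcal/mol for the trifluoromethyl member and of 16.2 kcal/mol for the ethyl member; between the two lies a gap of 5.9 kcal/mol, the trifluoromethyl member being the lower. For the trifluoromethyl member the barrier in a conductor-like polarizable continuum model of acetonitrile is 9.6 kcal/mol, for the ethyl member it is 15.8 kcal/mol; between the two lies a gap of 6.2 kcal/mol, the trifluoromethyl member being the lower. Between the gas phase and the conductor-like model of acetonitrile the two barriers move by -0.7 kcal/mol (the trifluoromethyl member) and -0.4 kcal/mol (the ethyl member); with its sign, as the ethyl member's barrier less the trifluoromethyl member's, the gap reads +5.9 kcal/mol and then +6.2 kcal/mol: a move of 0.3 kcal/mol. For the 3,459 pairs counted in this class, which 3,704 reactions make up, the median size of a barrier's move is 0.8 kcal/mol, that of a gap's move 0.4 kcal/mol; 1.0 kcal/mol or less is the move of eight gaps in ten; 2,014 of the pairs have a gap that is called in the gas phase: in the conductor-like model of acetonitrile the order is kept in 1,714 of these, turned round in 3 and too close to call in 297; this pair is one of those counted. Where a further pair of the class comes in, the gap in the gas phase carries over to the conductor-like model of acetonitrile as it is, within 1.0 kcal/mol in eight cases of ten; a barrier by itself moves by 0.8 kcal/mol in the median, at least twice as far as a gap (0.4 kcal/mol); the 1.0 kcal/mol comes from the spread of the gaps' moves and says nothing of the error of the continuum model. With 0.3 kcal/mol, the move of this pair's gap lies within the allowance of 1.0 kcal/mol; the order of the two holds, with the trifluoromethyl member the lower in the gas phase as in the conductor-like model of acetonitrile.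

How often such an estimate holds was counted on some computed cases of the class; for further cases it may hold less often.

The members are compared by their exo transition states, and the endo ones are left out.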